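`[Pd:3]([Cl:2])(<-[P:6](C(C)C)(C(C)C)C(C)C)[CH2:4][CH2:1]c1ccccc1[C@@H]1N(SC)C([C@@H]1OC)=O`

The benzene ring on C1 and the azetidinone ring on its ortho carbon, with that ring's methoxy group and the methyl group on its sulfur, stay the same on both sides of the step you asked about, and you wanted to know what the step costs: `[Pd:3]([Cl:2])(<-[P:6](C(C)C)(C(C)C)C(C)C)[CH2:4][CH2:1]c1ccccc1[C@@H]1N(SC)C([C@@H]1OC)=O>>[PdH:3]<-1(<-[P:6](C(C)C)(C(C)C)C(C)C)([Cl:2])<-[CH2:4]=[CH:1]1c1ccccc1[C@H]1[C@H](C(=O)N1SC)OC`. The origin of both geometries and energies is OrbMol v2, which is a neural network potential. At the start Pd3 carries triisopropylphosphine and chloride. The metal also holds C4, and C4-C1 carries the benzene ring. At the start H1 and C1 are held by Pd3 in an agostic contact that is not drawn. By the drawing, Pd3-H1 forms, and C1-H1 breaks; C1 joins Pd3 as part of the bound alkene. What happens here is a beta-hydride elimination at palladium.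

A blind forecaster saw the kind of step, the drawing and a short note on the start, and no number. It judged the start already primed, with the hydrogen leaning on the metal, and reasoned that little reorganisation remained, so the barrier had to be small. It liked the geometry: the hydrogen arrived opposite the weakly donating chloride, away from the phosphine, while the alkyl carbon opposite the electron-rich phosphine held a somewhat weakened bond, ready to turn into a side-on alkene. It credited the aryl group with stabilising the new double bond through conjugation, though the crowded ortho ring limited coplanarity and added some steric cost, and it discounted any contact from that ring's sulfur or oxygen. Trading a strong carbon-hydrogen bond and a metal-carbon bond for a metal-hydride bond and a pi bond looked slightly uphill to the forecaster. An uphill step implied a fairly late saddle point, with the palladium-hydrogen distance near a hydride length and the carbon-hydrogen bond substantially stretched.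

Now for the calculation. OrbMol v2 aims to copy ωB97M-V/def2-TZVPD, and a small network taught at this level on like steps corrected the electronic energies. Those corrected values are the ones to read here. The measure is gas-phase electronic energy, from the starting form. The step has to cross a 1.3 kcal/mol barrier. One starting conformer underlies the barrier. Counted from the start, the final form is 5.4 kcal/mol lower. Now the forecast gets its verdict. The forecast of 5.0 kcal/mol for the barrier turned out 3.7 kcal/mol too high. For end minus start the guess stood at 3.0 kcal/mol, 8.4 kcal/mol too high.

The distances tell the story of the step, and H1 is the atom to follow throughout. Start with the bond it leaves. C1-H1 is 1.22 Å at the start and 1.63 Å at the saddle point. The forecast of 1.48 Å for C1-H1 at the saddle lay 0.15 Å too short. Then turn to the bond it makes. Pd3-H1 is 1.57 Å at the transition state and 1.53 Å at the end. On Pd3-H1 in the transition state the forecaster said 1.60 Å, which is 0.03 Å too long. The carbons stay on the metal during all of this. Pd3-C1 is 2.31 Å at the start and 2.28 Å in the transition state. At the saddle point Pd3-C4 stands at 2.12 Å; it is 2.01 Å at the start and 2.31 Å at the end. C4-C1 goes from 1.48 Å at the start to 1.40 Å at the saddle and to 1.36 Å at the end. The two ligands move along with the chain. Pd3-P6 moves from 2.38 Å at the start to 2.32 Å at the saddle and to 2.26 Å at the end. Pd3-Cl2 is 2.38 Å in the transition structure, against 2.33 Å at the start and 2.42 Å at the end.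

Three cautions go with these figures. At the start C4 stands across Pd3 from P6, at the end the former H1 from Cl2, and no rearranged form was calculated. One barrier of the step, forward or back, is near the error of the method. Zero-point energy is left out of the electronic energies, and a hydrogen moves in this step.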